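`COC(=O)[CH:7]=[N+:5]=[N-:3].FC(F)[C:4]#[CH:9]>>COC(=O)[C@@H:7]1[N:5]=[N:3][C:4](C(F)F)=[CH:9]1`

`c1ccc([CH:7]=[N+:5]=[N-:3])cc1.FC(F)[C:4]#[CH:9]>>FC(F)[C:4]1=[CH:9][C@@H:7](c2ccccc2)[N:5]=[N:3]1`

The pair shown is made of two reactions of a single class: from left to right as drawn, a 1,3-dipolar cycloaddition of a diazo compound to an alkyne each time.

Both reactions have the same alkyne on the left-hand side, with a difluoromethyl group on C4 and a hydrogen atom on C9, and both have a diazo unit in which C7 is joined to N5 and N5 to N3. The left-hand side of each reaction consists of two separate molecules, the diazo compound and the alkyne. The right-hand side is one molecule with a ring of five atoms: C7, N5, N3, C4 and C9. Two bonds are present on the right-hand side and absent on the left, C7-C9 and N3-C4, and these close the ring. C7-N5, double on the left, drops to a single bond, and C9-C4, triple on the left, is a double bond on the right. The formal charges on N5 and N3 are gone, while no bond between labelled atoms is lost. The one group that is changed is the substituent on C7: methoxycarbonyl in the methoxycarbonyl member, phenyl in the phenyl member. On both sides it sits on C7, an atom whose bonds change. On the right-hand side it stands next to N5 and C9, with N3 and C4 further off.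

For both members the reaction energy is taken between the separate, relaxed molecules of the two sides, right-hand side less left-hand side; the reaction energies compared are electronic ones, for the gas phase; at neither level is a structure relaxed again: reactants and products stand as optimised at B3LYP-D3(BJ)/def2-SVP; lower means further towards the negative; at 1.0 kcal/mol or less apart, two reaction energies are too close to call.

Taken at B3LYP-D3(BJ)/def2-SVP, the reaction energy is -48.5 kcal/mol in the methoxycarbonyl member's case and -52.5 kcal/mol in the phenyl member's, so that the phenyl member lies 4.0 kcal/mol lower.

At ωB97M-V/def2-TZVP the reaction energy of the methoxycarbonyl member is -50.8 kcal/mol and that of the phenyl member -56.4 kcal/mol; the two differ by 5.6 kcal/mol, with the phenyl member the lower.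

On paper, the phenyl member's reaction forwards and the methoxycarbonyl member's backwards add up to an exchange, whose energy is the phenyl member's reaction energy less the methoxycarbonyl member's.

Putting ωB97M-V/def2-TZVP in place of B3LYP-D3(BJ)/def2-SVP shifts the methoxycarbonyl member's reaction energy by -2.3 kcal/mol and the phenyl member's by -3.9 kcal/mol; that takes the difference from -4.0 kcal/mol to -5.6 kcal/mol: a change of 1.6 kcal/mol.

In this class, where 329 pairs of 315 reactions are counted, a reaction energy shifts by 2.5 kcal/mol in the median, a difference by 0.5 kcal/mol (sizes only); eight in ten differences change by 1.6 kcal/mol at most; ranking is possible at B3LYP-D3(BJ)/def2-SVP for 261 pairs: at ωB97M-V/def2-TZVP the ranking comes out the same in 236, opposite in 6, too close to call in 19; that count includes this pair.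

On a further pair from this class, carry the difference at B3LYP-D3(BJ)/def2-SVP over unchanged; eight times out of ten the difference at ωB97M-V/def2-TZVP lies within 1.6 kcal/mol of that; the lower member stays the lower in 236 of 261 pairs that can be ranked; single reaction energies are shifted at least twice as much, 2.5 kcal/mol against 0.5 kcal/mol in the median; what is measured is the change of level, not the error of either level.

This pair: a change of 1.6 kcal/mol in the difference, within the 1.6 kcal/mol that covers eight pairs in ten; at B3LYP-D3(BJ)/def2-SVP as at ωB97M-V/def2-TZVP, the lower reaction energy belongs to the phenyl member.

How often such an estimate holds was counted on some computed cases of the class; for further cases it may hold less often.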